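`C[C:3]#[N+:2][N-:4]/[C:9](C)=[N:8]/c1ccc(F)cc1`

The bond to be made is C3-N8, and the drawing carries the rest: `C[C:3]#[N+:2][N-:4]/[C:9](C)=[N:8]/c1ccc(F)cc1>>C[c:3]1[n:2][n:4][c:9](C)[n:8]1-c1ccc(F)cc1`. The step drawn here, read from left to right, is a ring closure of an N-imidoyl nitrile imine to a 4H-1,2,4-triazole. Read the left side as an open chain of five atoms: C3, N2, N4, C9 and N8. C3 is the nitrile end of the chain: it carries a methyl group and is triply bonded to N2. N2 bears the formal plus charge, and its neighbour N4 bears the formal minus charge. N4 is singly bonded to C9, the imidoyl carbon, which carries the other methyl group and is doubly bonded to N8. N8 is the imine nitrogen, and its substituent is a phenyl ring with fluorine para to that nitrogen. The two ends of the chain, C3 and N8, are the atoms that have to meet. As C3-N8 forms, C3-N2 drops to a double bond, N4-C9 rises to a double bond, and C9-N8 drops to a single bond. The right side is a five-membered ring with no formal charges, in which C3 now bears its methyl group, N2 and N8, while N8 bears C3, C9 and the aryl group. B3LYP-D3(BJ)/def2-SVP for energies, geometries and harmonic frequencies alike, an ideal gas at 298.15 K and 1 atm; in this class one molecule passes through the saddle point, and barriers count from the reactant at its lowest located minimum. Three terms lead from the electronic barrier to the free energy of activation: zero-point energy, thermal enthalpy, and minus the temperature times the entropy, each as a change. A correction of +0.7 kcal/mol leads from this step's barrier of 5.2 kcal/mol in electronic energy to 5.9 kcal/mol in free energy. A lone molecule gives up neither its translation nor much of its rotation on the way up, so the entropy term stays small: +1.7 kcal/mol. +0.7 kcal/mol is the median correction over 33 of the class's steps, and +0.4 kcal/mol to +1.2 kcal/mol holds four in five of them; the step told here lies inside that range. An estimate for a further step of the class: its electronic barrier and 0.7 kcal/mol on top, give or take 0.5 kcal/mol; at least four counted steps in five bear that out. 5.2 kcal/mol plus 0.7 kcal/mol makes 5.9 kcal/mol; computed: 5.9 kcal/mol; the gap, 0.0 kcal/mol, lies inside the margin.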